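Start with which groups sit on the reacting atoms in `N#CC[C:7]#[N+:4][S-:6].CC(=O)O[CH:8]=[C:3](C)C>>CC(=O)O[C@@H:8]1[S:6][N:4]=[C:7](CC#N)[C:3]1(C)C`. As drawn, from left to right, this step is a 1,3-dipolar cycloaddition of a nitrile sulfide to an alkene.

The nitrile sulfide is a chain of three reacting atoms: C7, N4, S6. C7 carries a cyanomethyl group, a methylene with a cyano group on it, and that cyano group stays as it is on both sides of the arrow. C7 is triple-bonded to N4, which has a formal positive charge. S6 sits at the other end of the chain, singly bonded to N4, with a formal negative charge. In the alkene, C8 is double-bonded to C3. C8 carries one hydrogen and the oxygen of an acetate group, so this alkene is an enol ester. C3 carries two methyl groups and has no hydrogen.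

Two bonds form, each joining one end of the chain to one end of the alkene. C7-C3 links the nitrile carbon to the carbon with the two methyl groups. S6-C8 links the sulfur to the carbon with the acetate oxygen. C7-N4 drops to a double bond, and C3-C8 drops to a single bond. Nothing leaves: every atom of both molecules ends up in one molecule.

The product `CC(=O)O[C@@H:8]1[S:6][N:4]=[C:7](CC#N)[C:3]1(C)C` has a new five-membered ring of one sulfur, one nitrogen and three carbons, and it has no formal charges. C3 now bears four carbons. C8 bears sulfur, oxygen, carbon and hydrogen, and it is drawn as a defined stereocentre. C7 keeps its cyanomethyl group and now also bears C3.

In this class two molecules meet at the saddle point; level, geometries and harmonic frequencies: B3LYP-D3(BJ)/def2-SVP; ideal gases, 298.15 K, 1 atm each; barriers count from the separated molecules. The Gibbs free energy of activation is the electronic barrier plus the changes in zero-point energy and thermal enthalpy, plus the entropy term, which is minus the temperature times the change in entropy. The barrier goes from 3.9 kcal/mol in electronic energy to 18.8 kcal/mol in free energy: by +14.9 kcal/mol. The entropy term alone comes to +14.4 kcal/mol: at the saddle point two molecules move as one unit, and free motion has turned into vibration. Four in five of 491 counted reactions of the class show a correction from +12.2 kcal/mol to +14.8 kcal/mol, median +13.3 kcal/mol; here it lies over that range. For a further reaction of the class: its electronic barrier plus 13.3 kcal/mol, margin 1.5 kcal/mol: enough in at least four of five counted reactions. 3.9 kcal/mol plus 13.3 kcal/mol makes 17.2 kcal/mol; computed: 18.8 kcal/mol; the gap, 1.6 kcal/mol, lies outside the margin.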